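In the reaction as drawn, `COC(=O)[N-:6][N+:5](C)=[CH2:3].CC(=O)[C:4]#[CH:2]>>COC(=O)[N:6]1[N:5](C)[CH2:3][CH:2]=[C:4]1C(C)=O`, a methoxycarbonyl group sits on N6, a methyl group on N5 and an acetyl group on C4, while C3 is a methylene end and C2 bears one hydrogen. The step drawn here, read from left to right, is a 1,3-dipolar cycloaddition of an azomethine imine to an alkyne. The first reactant, `[CH2:3]=[N+:5](C)[N-:6]C(=O)OC`, is overall neutral and carries two formal charges: negative on N6 and positive on N5, the nitrogen that is doubly bonded to C3. The second reactant, `[CH:2]#[C:4]C(C)=O`, is a methyl ketone whose carbonyl carbon is attached to C4, one end of the triple bond between C4 and C2. Two bonds form between the reactants. The new bond C3-C2 joins the methylene end to the hydrogen-bearing alkyne carbon. The new bond N6-C4 joins the nitrogen that bears the methoxycarbonyl group to the alkyne carbon that bears the acetyl group. C3-N5 drops to a single bond, and C2-C4 drops to a double bond. The product, `COC(=O)N1C(C(C)=O)=CCN1C`, is one molecule with a five-membered ring that contains two adjacent nitrogen atoms and one carbon-carbon double bond, and it carries no formal charges. All energies are electronic energies in the gas phase; both levels are run on one set of geometries, from B3LYP-D3(BJ)/def2-SVP; reaction energies are differences between the separate, relaxed molecules of the two sides. This step's reaction energy reads -70.7 kcal/mol at B3LYP-D3(BJ)/def2-SVP and -61.0 kcal/mol at B3LYP-D3(BJ)/def2-TZVP: a shift of +9.7 kcal/mol. Within the class, over 448 counted steps, the median shift is +9.2 kcal/mol, with eight of ten between +8.2 kcal/mol and +10.2 kcal/mol; this step is among those counted and lies inside that span. With a further step of this class in hand, its reaction energy at B3LYP-D3(BJ)/def2-SVP plus 9.2 kcal/mol stands for the one at B3LYP-D3(BJ)/def2-TZVP, with a margin of 1.0 kcal/mol, that span's farthest reach from its median; what the margin covers is the shift's spread among the counted steps, not the error of either level. Worked on this step, -70.7 kcal/mol plus 9.2 kcal/mol makes -61.5 kcal/mol, where B3LYP-D3(BJ)/def2-TZVP gives -61.0 kcal/mol, a gap of 0.5 kcal/mol, inside the margin; without the median shift the two values lie 9.7 kcal/mol apart.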